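Methane looked like a poor partner: that was what the forecaster thought on seeing the structures. The forecaster reasoned that its bond to hydrogen would be strong and nonpolar, and that its carbon would offer little for an attacking carbon to take hold of. Against that, the forecaster judged the other reactant to be very reactive, and it reasoned that the separated charges would be quenched in the product. The product was expected to be well stabilised by its hydroxyl and amino groups. The forecaster argued that the energy released should pull the transition state toward the reactant side, while breaking a methane bond and rearranging five centres at once should keep the barrier up. Weighing the two, the forecaster concluded that the transition state would be central. The hydrogen was expected to sit roughly between its two carbons, with the breaking bond stretched and the forming bond to hydrogen expected to be the longer of the two.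

Now the structures themselves. The reactants are `O[C:2](O)=[CH:9][C-:7]=[NH2+:8]` and methane, `[CH4:5]`. As drawn, C7 carries a formal negative charge and N8 a formal positive one; C2 bears two hydroxyl groups and is double-bonded to C9. The product is `O[CH:2](O)/[CH:9]=[C:7](/[NH2:8])[CH3:5]`, a single molecule without formal charges. Between the two pictures C5-C7 forms, C2-H5 forms and C5-H5 breaks. The drawn double bond also changes place: C2-C9 drops to a single bond and C7-C9 rises to a double bond, while C7-N8 drops to a single bond. The reacting atoms C2, C9, C7, C5 and H5 make a ring of five atoms at the transition state.

The geometry comes next. The saddle point shows 2.45 Å for C5-C7 and 1.32 Å for C2-H5 and 1.38 Å for C5-H5 at the transition state. On the two bonds to the hydrogen: C2-H5 at the transition state, 1.32 Å, is shorter than C5-H5, 1.38 Å. The forecast that the forming bond would be the longer of the two does not hold.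

A word on what the electronic measures mean: charges are IAO charges and bond orders are Wiberg bond orders in the IAO basis, at B3LYP-D3(BJ)/def2-SVP on the data set's geometries. The calculation gives C2-H5 with a bond order of 0.46 at the transition state and C5-H5 with a bond order of 0.47. The carbon-carbon contact is a separate matter: the bond order of C5-C7 at the transition state, 0.33, is smaller than that of C2-H5, 0.46. In terms of change, C5-C7 has made 33% of its change in bond order at the transition state, and C2-H5 has made 50% of its change in bond order. For the methane bond, C5-H5 has made 52% of its change in bond order. Over the set, on average the three forming and breaking bonds stand at 45% of their change in bond order. In the carbon chain the calculation finds C7-C9 with a bond order of 1.65 and C2-C9 with a bond order of 1.09. The methane carbon carries a charge of -0.48 e on C5, and the hydrogen carries a charge of 0.14 e on H5.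

What does all this cost? On the convention: unless something else is named, an energy here is an electronic energy at B3LYP-D3/TZVP in the gas phase, and a barrier is counted from the separate reactants, each as the data set optimised it on its own. The RGD1 data set reports no path followed from this saddle point at a DFT level; it assigned the saddle point to this reaction with a trained classifier; the energies, at B3LYP-D3/TZVP, are the set's own, and the bond orders and charges are ours, at B3LYP-D3(BJ)/def2-SVP on the set's geometries. The calculation gives a barrier of 73.2 kcal/mol in electronic energy at B3LYP-D3/TZVP in the gas phase (above the separate reactants, each as the data set optimised it on its own). For the balance of the two sides it gives a reaction energy in electronic energy at B3LYP-D3/TZVP in the gas phase (between the molecules of the two sides, each as the data set optimised it on its own) that comes to -29.7 kcal/mol. For the way back it gives a reverse barrier in electronic energy at B3LYP-D3/TZVP in the gas phase (above the product as the data set optimised it on its own) that comes to 103.0 kcal/mol.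

Now the verdicts, item by item. On the barrier: the blind forecast of 32.0 kcal/mol for the barrier in electronic energy at B3LYP-D3/TZVP in the gas phase (above the separate reactants, each as the data set optimised it on its own) came out 41.2 kcal/mol too low. On the look of the transition state: the blind forecast that the transition state would be central holds: the saddle point is central. On the forming bond to hydrogen: the blind forecast of 1.45 Å for C2-H5 at the transition state came out 0.13 Å too long, which counts as a hit. On the breaking methane bond: the forecast of 1.35 Å for C5-H5 came out 0.03 Å too short, which counts as a hit.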